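Exam question: follow the reaction `N#CC[N:2]=[N+:5]=[N-:8].C[C:9]#[C:1]c1cc(F)cc(F)c1>>C[c:9]1[n:2](CC#N)[n:5][n:8][c:1]1-c1cc(F)cc(F)c1` along its path and state where the transition state lies and how high the barrier is.

Two bonds have to be made, N2-C9 and N8-C1, and the drawing breaks none. In the azide `N#CC[N:2]=[N+:5]=[N-:8]`, N2 is the nitrogen that carries the methylene group, and the cyano group hangs on that methylene carbon. N5 is the central nitrogen with the formal positive charge, and N8 is the terminal nitrogen with the formal negative charge. In the alkyne `C[C:9]#[C:1]c1cc(F)cc(F)c1`, C9 carries the methyl group, C1 carries the difluorophenyl ring, and C9-C1 is the triple bond. N2 is to be joined to C9, and N8 to C1. N5 receives no new bond in the drawing and stays bonded to both N2 and N8. C9 and C1 stay bonded to each other, and each keeps its substituent. The cyano group and the two fluorines take part in none of the drawn changes.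

The product `Cc1c(-c2cc(F)cc(F)c2)nnn1CC#N` holds a five-membered ring of three nitrogens and two carbons. In that ring, the nitrogen carrying the methylene group is bonded to the ring carbon carrying the methyl group.

As drawn, from left to right, this step is a 1,3-dipolar cycloaddition of an azide to an alkyne.

The answer now turns from the drawing to the calculation. For the path, here the level is B3LYP-D3(BJ)/def2-SVP in the gas phase, energies are told in electronic energy and a barrier is measured from the complex of the two partners, save where something else is named. For the bonds, the bond orders are of Wiberg's kind, in the IAO basis and the charges are IAO charges.

At each point of the path, the atoms to look at are the pair N2 and C9 and the pair N8 and C1. 25% into the stretch of the path in which the bonds change, the electronic energy at B3LYP-D3(BJ)/def2-SVP in the gas phase stands at 21.9 kcal/mol above the complex of the two partners; N2-C9 is 2.26 Å long (bond order 0.22), N8-C1 is 2.25 Å long (0.24).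

Where does the transition state lie? The transition state lies at 28% of the stretch of the path in which the bonds change.

How high does it stand? The calculation gives a barrier of 22.0 kcal/mol above the complex of the two partners, in electronic energy at B3LYP-D3(BJ)/def2-SVP in the gas phase. Beside it stands a barrier of 25.4 kcal/mol above the complex of the two partners, in electronic energy at ωB97M-V/def2-TZVP//B3LYP-D3(BJ)/def2-SVP in the gas phase.

How far have N2-C9 and N8-C1 come at that saddle point? The two forming bonds have made 21% of their change in bond order at the transition state, on average: by that measure (under 40% early, over 60% late) it is early; where it lies on the way, in per cent of the stretch, is another measure. Along the path the bonds change in one stage.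

Next, the atoms to look at are again N2 and C9, and N8 and C1. 76% into the stretch of the path in which the bonds change, the electronic energy at B3LYP-D3(BJ)/def2-SVP in the gas phase stands at 15.3 kcal/mol below the complex of the two partners; N2-C9 is 1.71 Å long (bond order 0.88), N8-C1 is 1.65 Å long (0.95). At 76% of that stretch the path is not yet at its end: the energy there lies 50.6 kcal/mol above the minimum at the product end of the path. The step as a whole has a -65.9 kcal/mol reaction energy between the minima at the two ends of the path, in electronic energy at B3LYP-D3(BJ)/def2-SVP in the gas phase.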